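`FC(F)/[CH:7]=[CH:2]\[O:6][CH2:1][CH:4]=[CH2:9]`

Two bonds carry the whole step. C7-C9 forms. O6-C1 breaks. I write the reaction out to keep the labels straight: `FC(F)/[CH:7]=[CH:2]\[O:6][CH2:1][CH:4]=[CH2:9]>>FC(F)[C@H:7]([CH2:9][CH:4]=[CH2:1])[CH:2]=[O:6]`.

I trace the chain in the reactant `FC(F)/[CH:7]=[CH:2]\[O:6][CH2:1][CH:4]=[CH2:9]`. C7 is double-bonded to C2. C2 holds O6. O6 holds the methylene C1. C1 is joined to C4, and C4 is double-bonded to the terminal C9. Six atoms in a row, C7 at one end, C9 at the other. C7 also holds the difluoromethyl group.

Now the other four bonds. C2-O6 rises to a double bond, which gives the aldehyde. C1-C4 rises to a double bond, which gives the new terminal alkene. C7-C2 drops to a single bond. C4-C9 drops to a single bond. The product is `[CH2:1]=[CH:4][CH2:9][C@H:7]([CH:2]=[O:6])C(F)F`, and C7 now has four different neighbours.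

At the saddle point the reacting atoms form a ring of six atoms, and its shape is a boat. The saddle point and the minima on both sides were optimised at B3LYP-D3(BJ)/def2-SVP in the gas phase.

My questions are these. How high is the barrier at the geometry's own level? What do the other two levels give for it? What does the reaction energy come to?

I fix the convention once: energies are given in electronic energy at B3LYP-D3(BJ)/def2-SVP in the gas phase, unless something else is named, and a barrier is counted from the reactant at its lowest located minimum.

I start with the level of the geometry, where the calculation finds a 29.7 kcal/mol barrier in electronic energy above the reactant at its lowest located minimum at B3LYP-D3(BJ)/def2-SVP in the gas phase. The two sides are separated by a reaction energy of -18.7 kcal/mol in electronic energy between the separate, relaxed molecules of the two sides at B3LYP-D3(BJ)/def2-SVP in the gas phase.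

Next I take away the dispersion term. On the same geometries I get a 33.6 kcal/mol barrier in electronic energy above the reactant at its lowest located minimum at B3LYP/def2-SVP//B3LYP-D3(BJ)/def2-SVP in the gas phase. As for the term itself, at B3LYP-D3(BJ)/def2-SVP, in electronic energy, the D3(BJ) dispersion term lowers the barrier, counted from the reactant at its lowest located minimum, by 4.0 kcal/mol. Here the step comes with a reaction energy of -16.6 kcal/mol in electronic energy between the separate, relaxed molecules of the two sides at B3LYP/def2-SVP//B3LYP-D3(BJ)/def2-SVP in the gas phase.

One level is left. It returns a 37.0 kcal/mol barrier in electronic energy above the reactant at its lowest located minimum at ωB97X-D/def2-SVP//B3LYP-D3(BJ)/def2-SVP in the gas phase, and with it a reaction energy of -20.7 kcal/mol in electronic energy between the separate, relaxed molecules of the two sides at ωB97X-D/def2-SVP//B3LYP-D3(BJ)/def2-SVP in the gas phase. For the shift, set against B3LYP-D3(BJ)/def2-SVP, ωB97X-D/def2-SVP//B3LYP-D3(BJ)/def2-SVP raises the barrier, counted from the reactant at its lowest located minimum, by 7.3 kcal/mol, both in electronic energy in the gas phase.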